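Student: How high is the barrier when the acyl group of `CC1CC1C(=O)CN` moves across the ring, and what does the transition state look like?

Tutor: Let us begin where somebody with nothing but the drawings began. The forecaster pictured a single event in which the acyl carbon would slide from one ring carbon to its neighbour while the three-membered ring opens. It reasoned that the migrating carbon should sit as a bridge between its old and its new partner at the top of the path. To the forecaster both partial bonds should have the length of carbon-carbon bonds caught midway between made and unmade. The forecaster thought that the acyl group would still be more attached to its origin, so it expected the new bond to be the somewhat longer of the two.

On the energy, the forecaster argued that cutting a ring bond and a second carbon-carbon bond in the same step should be costly. It reasoned that opening the small ring would repay only part of that cost, and it expected a high barrier for this reason. The forecaster judged that the energy released overall should count for little against the climb, so it expected a saddle point near the middle of the path.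

Now the structures themselves. The labelled reaction is `C[CH:1]1[CH2:8][CH:5]1[C:9](=O)CN>>C[CH:1]([C:9](=O)CN)[CH:5]=[CH2:8]`. In the reactant, C1, C8 and C5 make up a cyclopropane. C1 carries a methyl group, C8 is the methylene corner, and C5 carries the carbonyl carbon C9, which in turn bears the aminomethyl group. In the product `[CH2:8]=[CH:5][CH:1](C)[C:9](=O)CN`, C9 is bonded to C1, and C5 and C8 are the two ends of a vinyl group. Reading one drawing against the other, C1-C9 forms, C5-C9 breaks, C1-C8 breaks, and C5-C8 rises to a double bond. At the transition state the reacting atoms C1, C8, C5 and C9 form a ring of four atoms.

Take the geometry bond by bond, starting with the bond that is being made. The optimised saddle point has C1-C9 at 1.55 Å at the transition state, and the same bond ends as C1-C9 at 1.53 Å at the product end of the path. On this distance, the blind forecast of 2.10 Å for C1-C9 at the transition state came out 0.55 Å too long. Next comes the bond that the acyl carbon is leaving. It starts as C5-C9 at 1.49 Å at the reactant end of the path and is found as C5-C9 at 1.65 Å at the transition state. The forecast of 2.00 Å for C5-C9 came out 0.35 Å too long. The guess that the new bond would be the longer of the two does not hold: at the transition state C1-C9 is shorter than C5-C9. The ring bond completes the set, with C1-C8 at 1.49 Å at the reactant end of the path and C1-C8 at 2.11 Å at the transition state.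

Lengths tell only part of how far each bond has come, and bond orders tell the rest. A word on the terms: by bond order is meant the Wiberg bond order in the IAO basis, by charge the IAO charge, at B3LYP-D3(BJ)/def2-SVP. Measured in this way, C1-C9 stands at 87% of its change in bond order at the transition state, while C5-C9 stands at 32% of its change in bond order. For the ring bond, C1-C8 stands at 61% of its change in bond order. The bond between C5 and C8 shows a bond order of 1.45 for C5-C8. Over the set, the three forming and breaking bonds have made 60% of their change in bond order on average. As to where on the path the saddle point lies, the blind forecast that the transition state would be central does not hold: the saddle point is late. The motion over the top has a single imaginary frequency of 638i cm-1, and within it C1-C8 makes up 53% of the stretching of the three forming and breaking bonds in the imaginary mode.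

That leaves your question about the height. For every energy that follows, the level is ωB97M-V/def2-TZVP//B3LYP-D3(BJ)/def2-SVP in the gas phase and the energies are given in electronic energy, unless something else is named; a barrier is counted from the minimum at the reactant end of the path. The two ends of the path are separated by a reaction energy of -3.1 kcal/mol in electronic energy between the minima at the two ends of the path at ωB97M-V/def2-TZVP//B3LYP-D3(BJ)/def2-SVP in the gas phase. The climb was evaluated with three functionals: on the geometries optimised at B3LYP-D3(BJ)/def2-SVP, the saddle point's and those of the minima on both sides, the barrier in electronic energy above the minimum at the reactant end of the path in the gas phase comes to 76.0 kcal/mol at B3LYP-D3(BJ)/def2-SVP, 74.9 kcal/mol at M06-2X/def2-TZVP and 74.7 kcal/mol at ωB97M-V/def2-TZVP. Set against this last value, the blind forecast of 57.0 kcal/mol for the barrier in electronic energy above the minimum at the reactant end of the path at ωB97M-V/def2-TZVP//B3LYP-D3(BJ)/def2-SVP in the gas phase came out 17.7 kcal/mol too low.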